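`c1ccc([C:8]2=[N:1][C@H:5](C3CC3)[CH2:3]2)cc1`

What happens to the barrier of a ring opening when the group on C5 is changed from cyclopropyl to 2-pyridyl?

The two reactants are `c1ccc(C2=N[C@H](C3CC3)C2)cc1` and `c1ccc(C2=N[C@H](c3ccccn3)C2)cc1`. Each holds a four-membered ring of three carbons and one nitrogen, and each has a phenyl group on one ring carbon. Only the group on the remaining substituted ring carbon differs.

Which bonds change? The labelled step of the cyclopropyl member is `c1ccc([C:8]2=[N:1][C@H:5](C3CC3)[CH2:3]2)cc1>>c1ccc([C:8](/[N:1]=[CH:5]\C2CC2)=[CH2:3])cc1`, and the 2-pyridyl member carries the same labels. C3-C5 breaks, and the ring opens. C3-C8 rises to a double bond, N1-C5 rises to a double bond, and C8-N1 drops to a single bond. The open chains are `[CH2:3]=[C:8](/[N:1]=[CH:5]\C1CC1)c1ccccc1` and `[CH2:3]=[C:8](/[N:1]=[CH:5]\c1ccccn1)c1ccccc1`, each with a methylene end at C3.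

Where does the change sit relative to all this? The varied group stands directly on C5, an atom of the breaking bond. It also stands on an atom of the new double bond to N1. Three questions are open. Does the barrier move with this group? Does the breaking bond have a different length at the saddle point? Does the step end at a different energy?

The barrier comes now, and with it the convention for all energies: barriers are counted from the reactant at its lowest located minimum; unless something else is named they are given in electronic energy, in the gas phase, at ωB97M-V/def2-TZVP//B3LYP-D3(BJ)/def2-SVP. In the calculation, from the cyclopropyl member to the 2-pyridyl member the barrier in electronic energy above the reactant at its lowest located minimum at ωB97M-V/def2-TZVP//B3LYP-D3(BJ)/def2-SVP in the gas phase goes down by 1.1 kcal/mol, from 40.3 kcal/mol to 39.2 kcal/mol.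

Now the two transition states, beginning at the bond whose end carries the varied group. How long is C3-C5 at the saddle point of each member? C3-C5 at the transition state of the cyclopropyl member, 2.15 Å, and that bond at the transition state of the 2-pyridyl member, 2.16 Å, are about the same.

Where along the path do those saddle points stand? Progress along a path is judged from bond orders, and by bond order is meant the Wiberg bond order in the IAO basis, at B3LYP-D3(BJ)/def2-SVP. For this pair, the transition state is central in both members.

Where does the step end, once each ring has opened to its chain? The relaxed reactant and the relaxed chain settle that question: the reaction energy in electronic energy between the separate, relaxed molecules of the two sides at ωB97M-V/def2-TZVP//B3LYP-D3(BJ)/def2-SVP in the gas phase for the 2-pyridyl member, 3.5 kcal/mol, is higher than that for the cyclopropyl member, 0.0 kcal/mol.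

And the two barriers at the level that supplied the geometries? The barrier in electronic energy above the reactant at its lowest located minimum at B3LYP-D3(BJ)/def2-SVP in the gas phase for the cyclopropyl member, 36.6 kcal/mol, is higher than that for the 2-pyridyl member, 34.7 kcal/mol.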